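`O=[N+]([O-])c1cccc([C:4](=[CH:11]/[CH:2]=[CH2:8])/[CH:3]=[CH:1]\[CH3:9])c1`

Two bonds to hydrogen have to change, H9-C8 to be made and H9-C9 to be broken, and you can read both off this reaction: `O=[N+]([O-])c1cccc([C:4](=[CH:11]/[CH:2]=[CH2:8])/[CH:3]=[CH:1]\[CH3:9])c1>>O=[N+]([O-])c1cccc([C:4](/[CH:11]=[CH:2]\[CH3:8])=[CH:3]/[CH:1]=[CH2:9])c1`. As drawn, from left to right, this step is a [1,7]-sigmatropic hydrogen shift.

What is the reactant? Start at C4, which carries no hydrogen and bears a benzene ring with the nitro group meta to C4. Two arms leave C4. One runs through C11 and C2 to the methylene end C8, and the other runs through C3 and C1 to the methyl carbon C9. Seven carbons thus make up one conjugated triene chain from C8 to C9, with the aryl group on its middle atom. The double bonds as drawn are C2-C8, C4-C11 and C1-C3.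

Where does the hydrogen start? H9 is one of the three hydrogens on C9, and C8 bears two hydrogens. One bond forms and one breaks, and the chain between them changes along its whole length. C9-C1 rises to a double bond, C3-C4 rises to a double bond, and C11-C2 rises to a double bond. C1-C3 drops to a single bond, C4-C11 drops to a single bond, and C2-C8 drops to a single bond. C1, C2, C3 and C11 each keep their one hydrogen, and the benzene ring and the nitro group stand outside these changes.

What is new in the product? C8 is now a methyl carbon, and C9 is now the methylene end. Strip off the labels and you find that both sides read `C=C/C=C(\C=C/C)c1cccc([N+](=O)[O-])c1`: C8 and C9 have exchanged roles in one and the same compound.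

The geometries come from B3LYP-D3(BJ)/def2-SVP; the barriers, electronic energies in the gas phase, count from the reactant at its lowest located minimum. This step's barrier reads 21.0 kcal/mol at B3LYP-D3(BJ)/def2-SVP and 27.3 kcal/mol at ωB97M-V/def2-TZVP, a move by +6.3 kcal/mol. In its class, 151 steps computed alike, the same change comes to +6.5 kcal/mol in the median and to between +5.7 kcal/mol and +7.3 kcal/mol in eight of ten: this step lies inside that span. Add the class's median to a barrier at B3LYP-D3(BJ)/def2-SVP: in eight of ten or more of these steps the sum lay within 0.8 kcal/mol of the barrier at ωB97M-V/def2-TZVP; on a next step of the class allow for as much. Held against this step: the sum, 27.5 kcal/mol, lies 0.2 kcal/mol from the barrier at ωB97M-V/def2-TZVP, 27.3 kcal/mol: inside the allowance.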